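The question is how high the barrier of this step is, how long the two forming bonds are at the transition state, and where on the path that transition state lies.

The forecaster could see the structures and the bonds that change, and it could see no number of the calculation. The step as drawn is `c1coc(/[C:9](=[CH:7]\CCC[CH:6]=[CH2:3])[CH:1]=[CH2:8])n1>>c1coc([C:9]2=[CH:1][CH2:8][CH2:3][C@H:6]3CCC[C@@H:7]32)n1`.

As drawn, from left to right, this step is an intramolecular Diels-Alder reaction.

In the reactant, C1 is double-bonded to C8 and C9 is double-bonded to C7, and C1 and C9 are joined by a single bond. These four carbons form the diene, and C9 carries the oxazole ring. C6 and C3 form a terminal alkene, and three methylene carbons link C6 to C7. Two bonds form: C7-C6 and C8-C3. C9-C1 rises to a double bond, while C7-C9, C1-C8 and C6-C3 each drop to a single bond. The product is drawn with a five-membered ring fused to a six-membered ring, and the oxazole ring stays intact.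

The forecaster reasoned that the oxazole ring on C9 would withdraw electrons only mildly. It expected no strong pairing of donor and acceptor to lower the barrier. It expected the short tether to bring the reacting ends close, but it thought that reaching the trans ring fusion would cost energy. The forecaster concluded that the barrier should lie somewhat above that of an unactivated reaction between two separate molecules.

For the lengths, the forecaster thought that the tether would draw C7 and C6 toward each other. It reasoned that C7 would also be the more nucleophilic diene end (a mistake, since an electron-withdrawing ring on C9 makes C7 the electrophilic end), so C7-C6 should be the shorter of the two forming bonds. It expected C8-C3 to lag because that bond would join two end carbons with no help from the tether. The forecaster concluded that the transition state would be central on the path because both bonds would still be long and the diene only partly flattened.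

The calculation locates a saddle point with a single imaginary frequency of 495i cm-1, and the path has a single stage. Along the path C7-C6 and C8-C3 change together.

The optimised structure has C7-C6 at 2.19 Å at the transition state. The forecast of 2.15 Å for C7-C6 was 0.04 Å too short, which counts as a hit.

The second forming bond stands at C8-C3 at 2.28 Å. The forecast of 2.35 Å for C8-C3 was 0.07 Å too long, which counts as a hit.

For comparison, the finished bonds are C7-C6 at 1.53 Å at the product end of the path and C8-C3 at 1.54 Å.

Next comes the energy of the step, and unless something else is named, an energy here is an electronic energy with zero-point energy at ωB97M-V/def2-TZVP on geometries from B3LYP-D3(BJ)/def2-SVP in the gas phase and a barrier is counted from the minimum at the reactant end of the path. For the overall step the calculation gives a reaction energy of -36.7 kcal/mol at ωB97M-V/def2-TZVP//B3LYP-D3(BJ)/def2-SVP in the gas phase, in electronic energy with zero-point energy, between the minima at the two ends of the path. The climb to the saddle point comes out as a barrier of 24.9 kcal/mol at ωB97M-V/def2-TZVP//B3LYP-D3(BJ)/def2-SVP in the gas phase, in electronic energy with zero-point energy, above the minimum at the reactant end of the path. The blind forecast of 27.0 kcal/mol for the barrier in electronic energy with zero-point energy above the minimum at the reactant end of the path at ωB97M-V/def2-TZVP//B3LYP-D3(BJ)/def2-SVP in the gas phase was 2.1 kcal/mol too high.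

How far along the path does the saddle point lie? Here by bond order is meant the Wiberg bond order in the IAO basis, by charge the IAO charge, at B3LYP-D3(BJ)/def2-SVP. The two forming bonds appear as C7-C6 with a bond order of 0.37 at the transition state and C8-C3 with a bond order of 0.36. The diene chain shows C9-C1 with a bond order of 1.31, C7-C9 with a bond order of 1.39 and C1-C8 with a bond order of 1.54. The alkene has C6-C3 with a bond order of 1.51. The two forming bonds have made 37% of their change in bond order on average. The blind forecast that the transition state would be central does not hold: the saddle point is early.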